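What did the forecaster have in front of it? It had the structures, the two bonds that change, the level and the medium. It had no number from the calculation. I start where it started, with the drawing: `CCOc1cccc[n:7]1.COC(=O)[CH2:6][Br:1]>>CCOc1cccc[n+:7]1[CH2:6]C(=O)OC.[Br-:1]`. The step drawn here, read from left to right, is a Menshutkin-type alkylation of an azine at nitrogen by an alkyl halide. Partner A is `CCOc1cccc[n:7]1`, which bears N7, and partner B is `COC(=O)[CH2:6][Br:1]`, which bears Br1 and C6.

Let me read the drawing. Partner A is a six-membered ring that holds N7. The ethoxy group stands on the ring carbon next to N7. Partner B is a small chain. C6 is a methylene carbon that joins the ester group to Br1. N7-C6 forms and C6-Br1 breaks. The product has a positively charged ring nitrogen, and Br1 leaves as an anion. That is all the drawing tells me.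

Now the forecaster's reasoning, one step at a time. The forecaster reasoned that the ester group next to C6 would ease the displacement. It reasoned that Br1 should leave readily. An unbranched carbon should leave the back of C6 open to attack. The forecaster thought the ethoxy group would make N7 a little keener to attack (probably a mistake, since an alkoxy group next to the ring nitrogen tends to make it less nucleophilic by induction), but that group should also get in the way at N7 and take back part of the supposed gain. The forecaster concluded that the barrier above the complex should come out under that of a plain alkyl bromide. The forecaster guessed a figure for that barrier and one for each of the two lengths. The forecaster pictured the saddle point next: C6-Br1 should be clearly stretched, and N7-C6 should still be long. The forecaster reasoned that breaking and making should be roughly balanced. The forecaster concluded that the transition state would be central.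

I have the forecast. Now the calculation, one item at a time, and I settle each item before I move on.

I take the bond that must break. The optimised structure has C6-Br1 at 1.97 Å at the reactant end of the path, and next comes C6-Br1 at 2.43 Å at the transition state. The forecast of 2.45 Å for C6-Br1 came out 0.02 Å too long, which counts as a hit.

Now the forming bond. The saddle point shows N7-C6 at 2.14 Å. The forecast of 2.05 Å for N7-C6 came out 0.09 Å too short, which counts as a hit. The path closes with N7-C6 at 1.47 Å at the product end of the path.

What about the line of attack? Across the reacting carbon I find an angle N7-C6-Br1 of 178° at the transition state. The structure carries a single imaginary frequency of 450i cm-1. Of the stretching of the two forming and breaking bonds in the imaginary mode, N7-C6 makes up 53%.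

Now I fix my terms: charges are IAO charges and bond orders are Wiberg bond orders in the IAO basis, at B3LYP-D3(BJ)/ma-def2-SVP (with p functions on hydrogen). How far have the bonds come? The saddle point has N7-C6 with a bond order of 0.32 at the transition state and C6-Br1 with a bond order of 0.50. N7-C6 has made 34% of its change in bond order. C6-Br1 has made 48% of its change in bond order. The two forming and breaking bonds have made 41% of their change in bond order on average. I also note a synchronicity of 0.82 at the transition state. The blind forecast that the transition state would be central holds: this is a central transition state. Along the path the bonds change in one stage.

Where has the charge gone by then? Partner A has given up 0.32 e of charge at the transition state, and partner B has taken up 0.32 e of charge at the transition state.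

That settles the geometry and the charge. Energy is what remains, and I need its convention. Energies are given in electronic energy at ωB97M-V/def2-TZVP//B3LYP-D3(BJ)/ma-def2-SVP (with p functions on hydrogen) in a conductor-like polarizable continuum model of acetonitrile, unless something else is named, and a barrier is counted from the complex of the two partners; the geometries were optimised in that medium too.

I begin with the frontier orbitals. The calculation places the HOMO of partner A at -6.7 eV at B3LYP-D3(BJ)/ma-def2-SVP (with p functions on hydrogen). Opposite it lies the LUMO of partner B at -1.7 eV at B3LYP-D3(BJ)/ma-def2-SVP (with p functions on hydrogen). The gap from the HOMO of partner A to the LUMO of partner B at B3LYP-D3(BJ)/ma-def2-SVP (with p functions on hydrogen), 5.0 eV, is smaller than the gap from the HOMO of partner B to the LUMO of partner A at B3LYP-D3(BJ)/ma-def2-SVP (with p functions on hydrogen), 6.9 eV.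

What does it cost to reach the saddle point? The electronic distortion energy of partner B at B3LYP-D3(BJ)/ma-def2-SVP (with p functions on hydrogen) in a conductor-like polarizable continuum model of acetonitrile, 20.0 kcal/mol, is larger than that of partner A, 2.4 kcal/mol. Against that stands an electronic interaction energy of -13.9 kcal/mol between the two distorted partners at the transition state at B3LYP-D3(BJ)/ma-def2-SVP (with p functions on hydrogen) in a conductor-like polarizable continuum model of acetonitrile.

Now the two ends of the path. Here I write down a reaction energy of -16.4 kcal/mol in electronic energy between the minima at the two ends of the path at ωB97M-V/def2-TZVP//B3LYP-D3(BJ)/ma-def2-SVP (with p functions on hydrogen) in a conductor-like polarizable continuum model of acetonitrile.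

Two barriers remain. One is a barrier of 8.6 kcal/mol in electronic energy above the separated molecules at B3LYP-D3(BJ)/ma-def2-SVP (with p functions on hydrogen) in a conductor-like polarizable continuum model of acetonitrile. The other is the one I have been working toward, a barrier of 19.3 kcal/mol in electronic energy above the complex of the two partners at ωB97M-V/def2-TZVP//B3LYP-D3(BJ)/ma-def2-SVP (with p functions on hydrogen) in a conductor-like polarizable continuum model of acetonitrile. The blind forecast of 15.5 kcal/mol for the barrier in electronic energy above the complex of the two partners at ωB97M-V/def2-TZVP//B3LYP-D3(BJ)/ma-def2-SVP (with p functions on hydrogen) in a conductor-like polarizable continuum model of acetonitrile came out 3.8 kcal/mol too low.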